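Question: for the fragmentation `O[C:8]1([CH2:5][C:1]#[N:9])C[CH2:6]1>>[NH:9]=[C:1]=[CH2:5].O[C:8]1=[CH:6]C1`, what would be forecast from the structures alone, what does the calculation give, and how far apart do the two stand?

The forecaster could see the structures, the list of bonds that change, and the level and medium of the calculation. It could see no energy, no length and no bond order. The reactant `[N:9]#[C:1][CH2:5][C:8]1(O)C[CH2:6]1` is a three-membered ring whose carbon C8 bears a hydroxyl group and a methylene carbon, C5, which in turn carries the cyano group, C1 and N9. The neighbouring ring carbon C6 carries H6. In the step the bond C6-H6 breaks, the bond N9-H6 forms and the bond C8-C5 breaks. C8-C6 rises to a double bond inside the small ring, and C5-C1 rises to a double bond as well, while C1-N9 drops from a triple to a double bond. The products are `[CH2:5]=[C:1]=[NH:9]` and `O[C:8]1=[CH:6]C1`. The reacting atoms H6, C6, C8, C5, C1 and N9 make up a ring of six atoms at the transition state.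

The forecaster reasoned that a nitrile nitrogen would be a reluctant taker of the hydrogen. It reasoned that turning the cyano group into a cumulated system should cost energy. It also expected the new double bond within the three-membered ring to be costly. The forecaster thought that the hydroxyl group on C8 might ease the cleavage of C8-C5, and that the cyano group might steady negative character growing on C5. It judged that neither effect would offset the cost. The forecaster concluded that the transition state should lie close to the products, with C8-C5 expected to be stretched already and N9-H6 expected to be short already. For the barrier, the forecaster argued that even an unactivated parent fragmentation of this kind would be demanding, and that the two costs named should push the value up further.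

Now the calculation, geometry first. The saddle point has N9-H6 at 1.20 Å and C6-H6 at 1.52 Å and C8-C5 at 2.58 Å at the transition state. For reference, the reactant has C8-C5 measuring 1.53 Å at the reactant end of the path, and the product has N9-H6 measuring 1.03 Å at the product end of the path. On the electronic side, by bond order is meant the Wiberg bond order in the IAO basis, by charge the IAO charge. The calculation gives N9-H6 with a bond order of 0.54 at the transition state and C8-C5 with a bond order of 0.21. Over the whole set, the three forming and breaking bonds have made 69% of their change in bond order on average, and along the path the bonds change in one stage. At C5 the calculation gives C5 with a charge of -0.29 e at the reactant end of the path and C5 with a charge of -0.44 e at the transition state.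

For the energies, what follows is electronic energy at B3LYP-D3(BJ)/def2-SVP in the gas phase wherever nothing else is named, with each barrier counted from the minimum at the reactant end of the path. The climb to the saddle point comes out as a barrier of 78.8 kcal/mol in electronic energy above the minimum at the reactant end of the path at B3LYP-D3(BJ)/def2-SVP in the gas phase. The calculation gives, across the path, a reaction energy of 63.6 kcal/mol in electronic energy between the minima at the two ends of the path at B3LYP-D3(BJ)/def2-SVP in the gas phase. With the other functionals, the same saddle point gives a barrier in electronic energy above the minimum at the reactant end of the path in the gas phase of 86.5 kcal/mol at M06-2X/def2-TZVP, 87.8 kcal/mol at ωB97M-V/def2-TZVP and 78.8 kcal/mol at B3LYP-D3(BJ)/def2-SVP.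

The verdicts go guess by guess. On the place of the saddle point along the path: the blind forecast that the transition state would be late holds: the transition state is late. On the bond to hydrogen: the blind forecast of 1.25 Å for N9-H6 at the transition state came out 0.05 Å too long, which counts as a hit. On the carbon-carbon bond: the forecast of 2.15 Å for C8-C5 came out 0.43 Å too short. On the energy: the blind forecast of 68.0 kcal/mol for the barrier in electronic energy above the minimum at the reactant end of the path at B3LYP-D3(BJ)/def2-SVP in the gas phase came out 10.8 kcal/mol too low.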